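Two bonds have to be made in `CC(C)(C)[C:5]#[N+:7][N-:4]C.CC[C:1]#[CH:8]>>CC[c:1]1[c:5](C(C)(C)C)[n:7][n:4](C)[cH:8]1`: C5-C1 and N4-C8. As drawn, from left to right, this step is a 1,3-dipolar cycloaddition of a nitrile imine to an alkyne. On the left, C5 carries the tert-butyl group and is drawn with a triple bond to N7, which bears the formal positive charge. N4, the neighbour of N7, carries the methyl group and the formal negative charge. In the second reactant, C1 carries the ethyl group and C8 is the terminal carbon, with C1-C8 drawn as a triple bond. Each new bond joins an end of the three-atom unit C5, N7, N4 to an end of the two-atom unit C1, C8. On the right, C5, N7, N4, C8 and C1 form a five-membered ring, with the tert-butyl group on C5, the ethyl group on C1 and the methyl group on N4; C8 keeps its hydrogen. The tert-butyl and ethyl groups thus stand on neighbouring ring atoms, and C8 stands beside the nitrogen that bears the methyl group. C5-N7 and C1-C8 are triple bonds in the drawing on the left and ring bonds on the right, and N7-N4 stands in the same ring.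

For what now comes, unless the sentence names something else, read every energy as electronic energy at B3LYP-D3(BJ)/def2-SVP in the gas phase and every barrier as measured from the complex of the two partners, and by bond order is meant the Wiberg bond order in the IAO basis. Where along the path does the transition state lie? The transition state comes at 22% of the stretch of the path in which the bonds change. The two distances to look at there are C5-C1 and N4-C8: 22% into the stretch of the path in which the bonds change, the electronic energy at B3LYP-D3(BJ)/def2-SVP in the gas phase stands at 9.3 kcal/mol above the complex of the two partners; C5-C1 is 2.43 Å long (bond order 0.21), N4-C8 is 2.32 Å long (0.22). How high is the climb to this point? The calculation finds a barrier that comes to 9.3 kcal/mol in electronic energy above the complex of the two partners at B3LYP-D3(BJ)/def2-SVP in the gas phase. Beside it stands a barrier that comes to 11.5 kcal/mol in electronic energy above the complex of the two partners at ωB97M-V/def2-TZVP//B3LYP-D3(BJ)/def2-SVP in the gas phase. How far have the two forming bonds come at the transition state? The two forming bonds have made 17% of their change in bond order at the transition state, on average: by that measure (under 40% early, over 60% late) it is early; where it lies on the way, in per cent of the stretch, is another measure. Does either of the two stand further on there? At the transition state, N4-C8 and C5-C1 are about equally far along. And along the whole stretch, do C5-C1 and N4-C8 change together or one after the other? Along the path N4-C8 and C5-C1 change together. The path runs in one stage. At which place is each of the two bonds half changed? C5-C1 is half changed at 49% of the stretch of the path in which the bonds change, and N4-C8 is half changed at 48% of that stretch.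

Turn again to C5-C1 and N4-C8, now at the far side of the stretch: 97% into the stretch of the path in which the bonds change, the electronic energy at B3LYP-D3(BJ)/def2-SVP in the gas phase stands at 84.4 kcal/mol below the complex of the two partners; C5-C1 is 1.50 Å long (bond order 1.21), N4-C8 is 1.39 Å long (1.20). The path goes on beyond the point at 97% of that stretch: the energy there is still 20.1 kcal/mol above the minimum at the product end of the path. The step as a whole has a reaction energy of -104.5 kcal/mol in electronic energy between the minima at the two ends of the path at B3LYP-D3(BJ)/def2-SVP in the gas phase.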